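`[H]/N=C1/C[C@@:3]2(C)[CH-:6][N@@H+:2]12`

What becomes of the bonds N2-C3 and C3-C6 in `[H]/N=C1/C[C@@:3]2(C)[CH-:6][N@@H+:2]12>>[H]/N=C1/C[C:3](C)=[CH:6][NH:2]1`, and what barrier does this step have?

What changes in this step is this: a carbon-nitrogen bond breaks and a carbon-carbon single bond becomes a double bond; the class of this step holds steps that start from one molecule, taken from a public data set and computed anew, that share one pattern of such changes with it. Of a structure only the changing bonds, and which of them have an atom in common, decide on membership; 10 non-hydrogen atoms is the largest member's size.

Start with N2-C3, the one bond that breaks. No pair of atoms becomes newly bonded here. C3-C6 rises to a double bond.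

Now look at the reactant as drawn. It is a bicycle in which a three-membered ring and a four-membered ring share one edge, and N2-C3 is that edge. The three-membered ring is made of N2, C3 and C6. The four-membered ring is made of N2, C3, a methylene carbon and an unlabelled ring carbon. That unlabelled carbon is bonded to N2 and carries a double bond to an exocyclic nitrogen, which bears one hydrogen. N2 bears one hydrogen and a formal positive charge. C6 bears one hydrogen and a formal negative charge, and the molecule as a whole is neutral. C3 bears a methyl group and no hydrogen.

What is new in the product is a single five-membered ring, with the formal charges gone from N2 and C6.

On geometries from B3LYP-D3(BJ)/def2-SVP throughout: electronic energies in the gas phase, with barriers from the minimum at the reactant end of the path. 7.7 kcal/mol at M06-2X/def2-TZVP, 7.0 kcal/mol at ωB97M-V/def2-TZVP: this step's barrier moves by -0.7 kcal/mol between the two. Over 87 steps of the class, computed alike, that change has a median of -0.9 kcal/mol; its middle eight tenths run from -1.5 kcal/mol to -0.3 kcal/mol: this step lies inside that span. For a next step computed alike expect the barrier at ωB97M-V/def2-TZVP within 0.6 kcal/mol of its barrier at M06-2X/def2-TZVP plus the class's median: it held in eight of ten or more of these steps. If nothing is added, this step's barrier at M06-2X/def2-TZVP is 0.7 kcal/mol off the one at ωB97M-V/def2-TZVP; once the median is added the distance is 0.2 kcal/mol (the sum: 6.8 kcal/mol): within the allowance. This step is itself among the 87 steps counted.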